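Note to self, reactant end of the path, where no bond has started to change: `C[C@H:1]1[CH2:7][C:2](c2ccc([N+](=O)[O-])cc2)=[N:4]1>>C/[CH:1]=[N:4]\[C:2](c1ccc([N+](=O)[O-])cc1)=[CH2:7]`. The left side is a four-membered ring of three carbons and one nitrogen, with one double bond inside the ring. Going round it by label: C1 is joined to N4 and to C7, C7 is joined to C2, C2 is double-bonded to N4, and N4 is joined to C1. The right side holds the same atoms as an open chain running C7, C2, N4, C1, with C7-C2 and N4-C1 as double bonds and C2-N4 as a single bond between them. The step drawn here, read from left to right, is a four-electron ring opening of a 1-azetine.

Now the bookkeeping, reading from left to right. C7-C1 breaks; it is the ring bond between the methylene carbon and the carbon that carries the methyl group. No new connection appears between atoms, and the remaining three changes are changes of order. C7-C2 rises to a double bond. N4-C1 rises to a double bond. C2-N4 drops to a single bond. So the single double bond of the ring on the left becomes two double bonds in the chain on the right, with the nitrogen in one of them.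

Next, what sits on the reacting atoms. C1 carries the methyl group and one hydrogen, and on the left it is drawn as a stereocentre with a defined configuration; on the right, with its double bond to N4, that stereocentre is gone. C7 carries two hydrogens on both sides of the arrow: a ring methylene on the left, a methylene end on the right. C2 carries the para-nitrophenyl group, attached directly through an aryl carbon, on both sides. The nitro group stands on the aryl ring opposite that point of attachment, and it holds the only formal charges in either structure. N4 carries no substituent at all: it is bonded to C1 and C2 and to nothing else, left and right. Of the two ends of the breaking bond, then, C1 bears the methyl group and C7 bears hydrogens alone, while the aryl group stands on C2, the neighbour of C7 and N4.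

A bond's progress is the share made of its change in Wiberg bond order from end to end of the path; the energies, electronic, in the gas phase, at B3LYP-D3(BJ)/def2-SVP, count from the minimum at the reactant end of the path. The step has a barrier of 38.0 kcal/mol and a reaction energy of -3.3 kcal/mol. The saddle point has C7-C1 at 2.16 Å (bond order 0.54). 48%: so far the breaking bond has come at the saddle point; over 284 steps of the class, computed alike, the median is 46%, and the middle eight tenths run from 44% to 50%: this step lies inside that span. Of these steps the half with a reaction energy of -6.2 kcal/mol or under has its saddle points at a median of 45%, the other half at 47%: in this class the bonds have come less far at the saddle points of the more downhill steps; this step is of the less downhill half. Beside two other classes computed alike, from the most downhill on, each with its median reaction energy and the median of how far the bonds have come at its saddle points: 233 steps of the kind a 1,3-dipolar cycloaddition of a diazo compound to an alkyne: -44.0 kcal/mol, 27%; 45 steps of the kind a 1,3-dipolar cycloaddition of an azimine to an alkene: -26.9 kcal/mol, 39%; this step's own class, 284 steps: -6.2 kcal/mol, 46%. Within 4 points of the median of this step's class: there lie eight of ten or more of its steps, and so much a next step of the class has to allow for; less far the more downhill that next step is.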